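`[N-:9]=[N+:5]=[O:8].CN(C)C(=O)[CH:4]=[CH2:7]>>CN(C)C(=O)[C@@H:4]1[N:9]=[N:5][O:8][CH2:7]1`

`[N-:9]=[N+:5]=[O:8].CC(C)(C)[CH:4]=[CH2:7]>>CC(C)(C)[C@H:4]1[N:9]=[N:5][O:8][CH2:7]1`

Read from left to right, both reactions drawn here are of one class: each is a 1,3-dipolar cycloaddition of nitrous oxide to an alkene.

Both the dimethylcarbamoyl member and the tert-butyl member start from the same three-atom chain, nitrous oxide, drawn with N5 in the middle, a formal positive charge on N5, a formal negative charge on the terminal N9, and O8 at the other end. Both also share the reacting part of the alkene: a double bond C7-C4, in which C7 is a terminal methylene carbon and C4 bears one hydrogen and one substituent. Two bonds form in each reaction: O8-C7 joins the oxygen of nitrous oxide to the methylene carbon, and N9-C4 joins the terminal nitrogen to the substituted carbon. No bond breaks as drawn. C7-C4 drops to a single bond, O8-N5 drops to a single bond, and the drawing keeps a double bond between the two nitrogens. The one group that differs stands on C4, an atom that gains a bond: the dimethylcarbamoyl member has there a carbonyl carbon that carries a doubly bonded oxygen and a nitrogen with two methyl groups; the tert-butyl member has a carbon that carries three methyl groups. Each product is a neutral ring of five atoms, read round as C4, N9, N5, O8, C7, with the group on C4 intact and C4 a stereocentre.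

The two barriers have the same kind of zero: the separated molecules; the kind of energy and the level stay the same throughout: electronic energy, at B3LYP-D3(BJ)/def2-SVP; the geometries come from the gas phase for both media; at 1.0 kcal/mol or less a gap counts as too close to call. For the dimethylcarbamoyl member the barrier in the gas phase is 21.1 kcal/mol, for the tert-butyl member it is 23.6 kcal/mol, a gap of 2.5 kcal/mol with the dimethylcarbamoyl member as the lower. The barriers in a conductor-like polarizable continuum model of toluene are 22.0 kcal/mol for the dimethylcarbamoyl member and 23.8 kcal/mol for the tert-butyl member; the gap is 1.8 kcal/mol, and the lower barrier is the dimethylcarbamoyl member's. The change from the gas phase to the conductor-like model of toluene moves the dimethylcarbamoyl member's barrier by +0.9 kcal/mol and the tert-butyl member's by +0.2 kcal/mol; with its sign, as the tert-butyl member's barrier less the dimethylcarbamoyl member's, the gap reads +2.5 kcal/mol and then +1.8 kcal/mol: a move of 0.7 kcal/mol. Across 214 counted pairs of 201 reactions in this class, a barrier's move has a median size of 0.2 kcal/mol, a gap's move one of 0.2 kcal/mol, and eight of ten gaps move by no more than 0.5 kcal/mol; where the gap is called in the gas phase, in 120 pairs, the order holds in the conductor-like model of toluene in 114, turns in none and is too close to call in 6; this pair is one of those counted. When a further pair of the class is taken up, the gap in the gas phase carries over to the conductor-like model of toluene as it is, within 0.5 kcal/mol in eight cases of ten; a barrier's own median move, 0.2 kcal/mol, does not exceed a gap's 0.2 kcal/mol; these numbers are on the change of medium alone, not on how true the continuum model is. The gap of this pair moves by 0.7 kcal/mol, which lies beyond the 0.5 kcal/mol that covers eight cases of ten; the pair's order holds: the dimethylcarbamoyl member has the lower barrier in the gas phase and in the conductor-like model of toluene.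

How often such an estimate holds was counted on some computed cases of the class; for further cases it may hold less often.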